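In `C/[N+:2]([O-:4])=[N:6]/c1ccccc1`, N2 carries a methyl group and the oxygen O4, with a positive formal charge on N2 and a negative one on O4. N2 is double-bonded to N6, and N6 carries a phenyl group. The partner `[CH2:1]=[CH2:7]` has two methylene ends, C1 and C7, joined by a double bond, with no substituent on either. The chain O4, N2, N6 ends in O4 and N6, and these two atoms are the ones that meet the two carbons. In the product `C[N:2]1[O:4][CH2:7][CH2:1][N:6]1c1ccccc1`, N6-C1 and O4-C7 are new bonds, N6-N2 drops to a single bond, and C1-C7 drops to a single bond. A five-membered ring closes. At the saddle point, the reacting atoms form a ring of five atoms.

The saddle point and the minima on both sides were optimised at B3LYP-D3(BJ)/def2-SVP, and each further level named here is a single point on those geometries. How high is the barrier, what is the reaction energy, and how far do these numbers differ from level to level? The level is B3LYP-D3(BJ)/def2-SVP in the gas phase and the energies are given in electronic energy, unless something else is named; a barrier is counted from the separated molecules. The geometry's own level yields a 20.6 kcal/mol barrier in electronic energy above the separated molecules at B3LYP-D3(BJ)/def2-SVP in the gas phase. For the two sides of the step, the calculation has a reaction energy in electronic energy between the separate, relaxed molecules of the two sides at B3LYP-D3(BJ)/def2-SVP in the gas phase that comes to -15.6 kcal/mol.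

What remains when the dispersion term is left out? On those same geometries, the calculation yields a 27.9 kcal/mol barrier in electronic energy above the separated molecules at B3LYP/def2-SVP//B3LYP-D3(BJ)/def2-SVP in the gas phase. Beside this barrier stands a reaction energy in electronic energy between the separate, relaxed molecules of the two sides at B3LYP/def2-SVP//B3LYP-D3(BJ)/def2-SVP in the gas phase that comes to -9.5 kcal/mol. At B3LYP-D3(BJ)/def2-SVP, in electronic energy, the D3(BJ) dispersion term lowers the barrier, counted from the separated molecules, by 7.3 kcal/mol.

The next question concerns the basis set. With the dispersion term kept, the calculation on those geometries gives a 24.6 kcal/mol barrier in electronic energy above the separated molecules at B3LYP-D3(BJ)/def2-TZVP//B3LYP-D3(BJ)/def2-SVP in the gas phase. The two sides of the step are then separated by a reaction energy in electronic energy between the separate, relaxed molecules of the two sides at B3LYP-D3(BJ)/def2-TZVP//B3LYP-D3(BJ)/def2-SVP in the gas phase that comes to -9.9 kcal/mol. Going from B3LYP-D3(BJ)/def2-SVP to B3LYP-D3(BJ)/def2-TZVP//B3LYP-D3(BJ)/def2-SVP, in electronic energy in the gas phase, raises the barrier, counted from the separated molecules, by 4.0 kcal/mol.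

What of a different functional on that same basis set? On the same geometries, the calculation arrives at a 27.1 kcal/mol barrier in electronic energy above the separated molecules at ωB97X-D/def2-TZVP//B3LYP-D3(BJ)/def2-SVP in the gas phase. With it comes a reaction energy in electronic energy between the separate, relaxed molecules of the two sides at ωB97X-D/def2-TZVP//B3LYP-D3(BJ)/def2-SVP in the gas phase that comes to -17.1 kcal/mol. Going from B3LYP-D3(BJ)/def2-SVP to ωB97X-D/def2-TZVP//B3LYP-D3(BJ)/def2-SVP, in electronic energy in the gas phase, raises the barrier, counted from the separated molecules, by 6.5 kcal/mol.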